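Here is today's case on the board, and I want you to read it with nothing but the structures: `CCC[C:9]#[N+:6][S-:4].CNC(=O)[CH:5]=[CH2:1]>>CCC[C:9]1=[N:6][S:4][CH2:1][C@H:5]1C(=O)NC`. What came to mind at that first look? The forecaster pictured a highly reactive molecule meeting an activated alkene. As drawn, from left to right, this step is a 1,3-dipolar cycloaddition of a nitrile sulfide to an alkene. Partner A is `CCC[C:9]#[N+:6][S-:4]`, which bears S4, N6 and C9, and partner B is `[CH2:1]=[CH:5]C(=O)NC`, which bears C1 and C5.

Read the drawing with me. C9 carries the propyl group, C5 carries the amide group, and S4 stands at the other end of partner A from C9, with N6 between them. Two bonds form, C9-C5 and S4-C1. The drawn product has a five-membered ring.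

How high should the barrier be? The forecaster reasoned that so reactive a pair should keep the electronic barrier down. The forecaster argued that two molecules joining into one would pay an entropic penalty on top. It expected that penalty to carry real weight in the free-energy barrier.

And the lengths at the transition state? The forecaster reasoned that sulfur would form long bonds, so S4-C1 should stand clearly longer than C9-C5. What about the look of the transition state? The forecaster expected both forming bonds to lie distant from their final lengths. It concluded that a ring closure releasing free energy should come through an early, reactant-like geometry.

Now you can open the calculation. The level is M06-2X/def2-TZVP//B3LYP-D3(BJ)/def2-SVP in the gas phase and the energies are given in free energy (harmonic, 1 M), unless something else is named; a barrier is counted from the separated molecules. So how high is the climb? The calculation puts the step at a barrier of 16.2 kcal/mol in free energy (harmonic, 1 M) above the separated molecules at M06-2X/def2-TZVP//B3LYP-D3(BJ)/def2-SVP in the gas phase. The blind forecast of 19.0 kcal/mol for the barrier in free energy (harmonic, 1 M) above the separated molecules at M06-2X/def2-TZVP//B3LYP-D3(BJ)/def2-SVP in the gas phase lies 2.8 kcal/mol over the calculated value. Across the whole step you then have a -29.6 kcal/mol reaction energy in free energy (harmonic, 1 M) between the separate, relaxed molecules of the two sides at M06-2X/def2-TZVP//B3LYP-D3(BJ)/def2-SVP in the gas phase.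

The saddle point has a single imaginary frequency of 351i cm-1. Along the path the bonds change in one stage.

Now measure the bonds, starting with the one between the two carbons. In the optimised structure you find a C9-C5 distance of 2.25 Å at the transition state. The forecast of 2.25 Å for C9-C5 is exactly the calculated value and counts as a hit. Turn to the sulfur end, where the computed geometry has an S4-C1 distance of 2.62 Å. The forecast of 2.55 Å for S4-C1 is 0.07 Å shorter than the calculated value and counts as a hit. Go on to the ring itself, and you meet a C9-C5 distance of 1.53 Å at the product end of the path and an S4-C1 distance of 1.86 Å.

What does it cost to pull each partner into its saddle-point shape? For partner A the calculation reports an electronic distortion energy of partner A of 15.5 kcal/mol at B3LYP-D3(BJ)/def2-SVP in the gas phase. Partner B comes with an electronic distortion energy of partner B of 6.7 kcal/mol at B3LYP-D3(BJ)/def2-SVP in the gas phase. Opposite these stands an electronic interaction energy of -25.6 kcal/mol between the two distorted partners at the transition state at B3LYP-D3(BJ)/def2-SVP in the gas phase.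

How far along is the step at that point? By bond order is meant the Wiberg bond order in the IAO basis, by charge the IAO charge, at B3LYP-D3(BJ)/def2-SVP. Partner A has given up 0.08 e of charge at the transition state, and partner B has taken up 0.08 e of charge at the transition state. Among the bonds you read a bond order of 0.27 for C9-C5 at the transition state and a bond order of 0.32 for S4-C1. The other two changing bonds stand at a bond order of 2.20 for C9-N6 and a bond order of 1.59 for C5-C1. C9-C5 has made 28% of its change in bond order, and S4-C1 has made 32% of its change in bond order. The blind forecast that the transition state would be early holds: the transition state is early.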